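`C[C:10](=[C:13]=N)/[CH:7]=[CH:9]/N>>[H]/N=[C:13]1/[C:10](C)=[CH:7][CH:9]1N` is the first reaction and `[H]/[N:6]=[CH:12]/[C:3]1(C)C(=C)[N:14]1[CH3:4]>>C=C([N:14]=[CH2:4])/[C:3](C)=[CH:12]\[NH2:6]` is the second. Each drawing has one molecule on the left and one on the right, and the two drawings share no molecule.

The first reaction starts from an open chain, `C[C:10](=[C:13]=N)/[CH:7]=[CH:9]/N`. C10 carries a methyl group and is joined by a double bond to C13, which in turn is joined by a double bond to an end nitrogen with one hydrogen on it. Two double bonds meet at C13. On its other side C10 is joined by a single bond to C7, C7 is joined by a double bond to C9, and C9 bears an amino group. C7 and C9 hold one hydrogen each.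

C9 and C13 are the two ends of this run of four carbons, and at the start they are not bonded. The bond C9-C13 forms; it is the one new bond of the drawing, and no bond breaks. C10-C13 drops to a single bond, C10-C7 rises to a double bond, and C7-C9 drops to a single bond. At the saddle point the reacting atoms C13, C10, C7 and C9 form a ring of four atoms.

The product `[H]/N=[C:13]1/[C:10](C)=[CH:7][CH:9]1N` is a ring of four carbons. One double bond lies within it, between C10, which still has its methyl group, and C7. C13 keeps its double bond to the nitrogen, which now stands outside the ring, and C9 keeps its amino group and its hydrogen. Every hydrogen stays on the atom that held it at the start. Counted off the starting chain there are three on the methyl group, one on the end nitrogen, one each on C7 and C9, and two on the amino group: eight bonds to hydrogen.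

Each barrier is counted from the minimum at the reactant end of the path; all stand at ωB97M-V/def2-TZVP on geometries from B3LYP-D3(BJ)/def2-SVP in the gas phase. Temperature 298.15 K; zero-point and thermal terms from a frequency calculation at B3LYP-D3(BJ)/def2-SVP.

The barrier of the first reaction, kind by kind, in kcal/mol: 26.4 (electronic energy), 25.8 (with zero-point energy), 25.3 (enthalpy), 26.7 (free energy, harmonic, 1 atm), 26.5 (free energy, low modes after Grimme, 1 M).

The second reaction starts from a ring of three atoms, `[H]/[N:6]=[CH:12]/[C:3]1(C)C(=C)[N:14]1[CH3:4]`. The ring is made of C3, N14 and a carbon that bears a methylene group through a double bond outside the ring. C3 carries a methyl group and the carbon C12; C12 holds one hydrogen and is joined by a double bond to N6, which also holds one hydrogen. N14 carries a methyl group whose carbon is C4, and H4 is one of the three hydrogens on C4. Counted off this drawing there are ten bonds to hydrogen.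

H4 moves from carbon to nitrogen: C4-H4 breaks and N6-H4 forms. The ring bond C3-N14 breaks, and with it the ring of three is gone. C4-N14 rises to a double bond, C3-C12 rises to a double bond, and N6-C12 drops to a single bond. Two bonds break and one forms. At the saddle point the reacting atoms H4, C4, N14, C3, C12 and N6 form a ring of six atoms.

The product `C=C([N:14]=[CH2:4])/[C:3](C)=[CH:12]\[NH2:6]` is an open chain. N6 is now an amino nitrogen with two hydrogens, bound to C12. C12 is joined by a double bond to C3, which keeps its methyl group. C3 is still bound to the carbon with the methylene group, and N14 on that carbon now has a double bond to C4, a methylene end with two hydrogens.

The second reaction's barrier in kcal/mol: electronic energy 28.4; with zero-point energy 25.8; enthalpy 25.0; free energy (harmonic, 1 atm) 26.8; free energy (low modes after Grimme, 1 M) 26.7.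

A move of the standard state from 1 atm to 1 M changes neither free-energy barrier: one species goes in and one saddle point comes out in each reaction. Apart from the standard state, the last step moves the first reaction's barrier by about -0.3 and the second's by about -0.1 kcal/mol: the low modes' treatment after Grimme.

Read off the drawings, the two reactions have several things in common. Both molecules are built from carbon, nitrogen and hydrogen alone, with two nitrogens each. Both carry a methyl group on a carbon whose bonds change, both start with a carbon-nitrogen double bond whose nitrogen holds a hydrogen, and both shift double bonds along a chain. They part in other points. One closes a ring of four carbons where there was none; the other opens a ring of three atoms and ends as a chain. One has its amino group at the start and at the end; in the other the amino group is new at the end.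

On the atoms that take part, in the second reaction a hydrogen is among the atoms whose bonds form or break, in the first reaction none is; both start from one molecule and end as one.

For the chain that closes to a ring of four carbons, among the 2,894 reactions from one molecule with no hydrogen among the atoms whose bonds form or break, whose changing bonds close a ring of four, the zero-point step has a median of -1.9 and its first and last tenth at -3.3 and -0.8 kcal/mol: the first reaction's, -0.6 kcal/mol, lies above the last. Where the methyl hydrogen ends on the imine nitrogen, among the 624 reactions from one molecule, where a hydrogen goes from carbon to nitrogen, the zero-point step has a median of -3.9 and its first and last tenth at -4.9 and -3.1 kcal/mol: the second reaction's, -2.6 kcal/mol, lies above the last.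

Side by side in the calculation, adding zero-point energy moves the second reaction's barrier by -2.6 and the first reaction's by -0.6 kcal/mol: the second reaction's step is the lower by 2.0 kcal/mol. Counting the bonds to hydrogen off each starting drawing leads to the stretches: above 2,500 cm-1 the first reaction has eight modes in the reactant and eight at the saddle point, the second ten and nine; in both the first count equals the number of bonds to hydrogen atoms. With C4-H4 among the breaking bonds of the second reaction, the modes above 2,500 cm-1 move the first reaction's barrier by +0.1 and the second's by -4.4 kcal/mol: the second reaction's part is the lower by 4.5 kcal/mol; all other modes together move the first's by -0.7 and the second's by +1.8 kcal/mol. The zero-point step is the lower where a hydrogen is among the atoms whose bonds form or break, as in 79 of 100 pairs of this kind. The modes above 2,500 cm-1 are the stretches of the bonds to hydrogen; in the second reaction the hydrogen whose bond breaks has no such stretch at the saddle point, and that stretch's zero-point energy comes off the barrier.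

Ring closure on one side, hydrogen shift and ring opening on the other: in electronic energy the second reaction's barrier is the higher by 2.0 kcal/mol; in free energy (low modes after Grimme, 1 M) the two lie within 1.0 kcal/mol of each other: the gap has closed to within that mark.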